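Question: for the step `N#CC[C:2]1=[C:1](C(F)(F)F)[CH2:7][O:3][C:8](=O)[CH2:6]1>>N#CC[C:2]([C:1](C(F)(F)F)=[CH2:7])=[CH2:6].O=[C:8]=[O:3]`, which bonds change, where does the transition state lie and how high is the barrier?

Answer: the drawn structures come first. C1 carries the trifluoromethyl group and C2 carries the cyanomethyl group, and these two carbons share the ring double bond. Next to C1 stands the methylene carbon C7, which is bonded to the ring oxygen O3. Next to C2 stands the methylene carbon C6, which is bonded to the carbonyl carbon C8. C8 is also bonded to O3, so the ester group lies inside the ring. The drawn ring has six members. On the right of the arrow stand a diene, with the trifluoromethyl group still on C1 and the cyanomethyl group still on C2, and carbon dioxide, made of C8, O3 and the carbonyl oxygen. Two ring bonds break, C6-C8 and C7-O3. C6-C2 and C1-C7 each rise to a double bond, O3-C8 rises to a double bond, and C2-C1 drops to a single bond.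

As drawn, from left to right, this step is a retro-hetero-Diels-Alder loss of carbon dioxide from a 3,6-dihydro-2-pyranone to a diene.

What would one expect from these structures alone? The forecaster reasoned that the height of the barrier would come from the two ring bonds, because both would have to stretch before the new pi system and the carbon dioxide repaid much of the cost. It thought that neither substituent would lower a pericyclic barrier markedly, because neither would offer donor conjugation. It judged that the two groups would tune how unevenly the bonds change and leave the height alone.

The forecaster expected C7-O3 to change before C6-C8. It reasoned that this carbon-oxygen bond would be the weaker and more polarisable linkage of the ester. O3 should take on carboxylate-like character as that bond stretched, and the carbonyl at C8 should accommodate it well. C6-C8 should hold on as the stronger carbon-carbon bond, while the diene would finish forming around it.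

The forecaster concluded that the transition state would be late. It reasoned that the step would be endothermic and would have to set free a separate molecule, so the saddle point should look more like the products than the reactant. It pictured both breaking bonds as already long at that point. The forecaster expected a single passage through one transition state with no intermediate.

For the path itself, what follows is electronic energy at B3LYP-D3(BJ)/def2-SVP in the gas phase wherever nothing else is named, with each barrier counted from the minimum at the reactant end of the path. Bond orders are Wiberg bond orders in the IAO basis. The top of the path is the place to look at, and the two ring bonds that break are what to watch there. 51% into the stretch of the path in which the bonds change, the electronic energy at B3LYP-D3(BJ)/def2-SVP in the gas phase stands at 40.3 kcal/mol above the minimum at the reactant end of the path; C6-C8 is 1.83 Å long (bond order 0.56), C7-O3 is 2.09 Å long (0.32).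

How high is that point? The climb comes out as a barrier of 40.3 kcal/mol in electronic energy above the minimum at the reactant end of the path at B3LYP-D3(BJ)/def2-SVP in the gas phase. Beside it stands a barrier of 45.6 kcal/mol in electronic energy above the minimum at the reactant end of the path at ωB97M-V/def2-TZVP//B3LYP-D3(BJ)/def2-SVP in the gas phase. On the height, the blind forecast of 42.0 kcal/mol for the barrier in electronic energy above the minimum at the reactant end of the path at B3LYP-D3(BJ)/def2-SVP in the gas phase lies 1.7 kcal/mol over the calculated value and counts as a hit.

Where on the path does this saddle point lie? The transition state comes at 51% of the stretch of the path in which the bonds change. The blind forecast that the transition state would be late does not hold: judged by how far the bond changes have come, the transition state is central.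

Do the two breaking bonds change together or one after the other? C7-O3 reaches half of its change at 42% of the stretch of the path in which the bonds change, and C6-C8 reaches half of its change at 56% of that stretch. At the transition state, C6-C8 is less advanced than C7-O3. As to the sequence, the blind forecast that C7-O3 would change before C6-C8 along the path has the numbers leaning in its favour: they put C7-O3 ahead, though not by enough on every measure for a firm call.

The next place to look is further along the path, at the same two ring bonds. 98% into the stretch of the path in which the bonds change, the electronic energy at B3LYP-D3(BJ)/def2-SVP in the gas phase stands at 17.7 kcal/mol above the minimum at the reactant end of the path; C6-C8 is 2.36 Å long (bond order 0.08), C7-O3 is 2.39 Å long (0.03). At 98% of that stretch the path is not yet at its end: the energy there lies 20.8 kcal/mol above the minimum at the product end of the path. The calculation gives a reaction energy in electronic energy between the minima at the two ends of the path at B3LYP-D3(BJ)/def2-SVP in the gas phase that comes to -3.1 kcal/mol. At this level and between these minima, the forecaster's guess that the step would be endothermic does not hold. The blind forecast that the path would run in one stage holds: the path has a single stage.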